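How high is the barrier to turning one ring past the other in this molecule? We turn to the drawing and put the whole structure on the board.

`c1c[cH:2][c:3]([c:4](C([F:6])(F)F)c1)-[n:7]1[c:1]([CH3:8])c(c(C)[c:5]1[CH3:10])/C=C1\C(C(C(=O)OCC)=C(C)N1)=O`

The moving part is N7-C3, the bond joining the pyrrole nitrogen to a carbon of the benzene ring. What happens here is a turn around the bond linking two aromatic rings, through the plane. Away from this bond, the pyrrole carries a further methyl group and an alkene link to a second nitrogen ring, and that ring bears a ketone, a methyl group and an ethyl ester. Next to the axis, C4 bears a trifluoromethyl group, C2 bears a hydrogen, C5 bears a methyl group and C1 bears a methyl group. Going through the plane brings C5 past C2 and C1 past C4. The origin of energies and geometries is the neural network potential OrbMol v2.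

A forecaster looked at this drawing and reasoned from the groups around the axis. The forecaster placed the rings almost perpendicular at the start, as that kept both methyl groups clear of the trifluoromethyl group, while conjugation across the bond seemed too weak to pull them toward flatness. A small departure from the perpendicular seemed likely, as the sides of the pyrrole differed and the trifluoromethyl group could lean. In the flat form the forecaster saw a moderate clash between the C5 methyl and the hydrogen on C2, and a severe one where the C1 methyl had to pass the trifluoromethyl group. The pyrrole splayed its substituents outward, which the forecaster counted as relief, but the short central bond and the buttressing from the vinyl substituent and the neighbouring ring methyl counted against it. Bending of the exocyclic bonds, buckling of the rings and rotation of the methyl and trifluoromethyl groups offered some relaxation, yet the forecaster still judged the cost high enough to hold the axis firmly in its configuration.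

We now leave that reasoning and turn to what the calculation gives. The potential imitates ωB97M-V/def2-TZVPD. Our opening line on the board is the energy. Barriers start from the starting form, as gas-phase electronic energy. We find a barrier of 37.4 kcal/mol. One starting conformer stands behind the barrier. The end lies at 0.7 kcal/mol against the start, which counts as level.

Next we write down the shape of the path. At the transition state the twist of one ring against the other comes to 15°; it is about 85° in the form it leaves and about 85° in the form it reaches. The torsion C5-N7-C3-C4 measures 175° in the transition structure.

We then walk along both edges where the rings meet. Where C5 passes C2, the nearest approach is H10···H2 at 1.98 Å. On the edge where C1 faces C4, the closest contact at the saddle point is H8···F6 at 2.12 Å.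

Now we read the bond itself and an angle beside it. N7-C3 comes to 1.43 Å at the saddle point, against 1.42 Å in the form it leaves and 1.42 Å in the form it reaches. The angle N7-C3-C2 passes from 119° through 115° at the saddle point to 119°. A second flat form, C5 beside C4, was left out.

Finally, we hold the forecast against these numbers. On the twist at the start the forecaster said 86°, which is about 1° too wide. For the barrier the guess was 31.0 kcal/mol, 6.4 kcal/mol too low.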